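The forecaster thought first of a four-membered lactone ring that should split into an alkene and carbon dioxide. The reactant is `NC(=O)[CH:9]1[O:7][C:4](=O)[CH2:2]1`, and the ring as drawn holds C9, O7, C4 and C2, with the amide group standing on C9. On going to `[CH2:2]=[CH:9]C(N)=O` and `O=[C:4]=[O:7]`, C2-C4 breaks and C9-O7 breaks, and these two bonds lie on opposite sides of the ring.

How costly would the splitting be? The forecaster reasoned that both single bonds would have to be substantially broken before much of the new pi bonding is in place. It reasoned further that the orbital topology of a four-centre fragmentation would deny the ring a smooth symmetric passage. The expected way out was an uneven transition state, with the carbon-oxygen bond the more advanced and positive charge building on the carbon that gives up the oxygen. That carbon would be C9, and the forecaster judged that its amide group would not welcome such charge. The forecaster concluded that the substituent would offer no relief to the barrier.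

How long would the two bonds be at the saddle point? The forecaster expected the unevenness to be tempered by the amide group. It thought that the carbon-oxygen bond would be the more stretched of the two and that the carbon-carbon bond would come close behind it.

Where on the path would the saddle point lie? The forecaster assumed an energy-releasing reaction whose product pi bonds would be only partly formed at that point. The transition state should, in the forecaster's view, be central.

Now the calculation, beginning with the geometry. The reacting atoms form a ring of four atoms at the saddle point, which carries a single imaginary frequency of 730i cm-1. The carbon-carbon bond of the ring starts with C2-C4 measuring 1.53 Å at the reactant end of the path. The optimised saddle point has C2-C4 measuring 1.76 Å at the transition state. On this distance, the forecast of 1.90 Å for C2-C4 was 0.14 Å too long, which counts as a hit.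

The next bond to ask about is the one between carbon and oxygen. The starting minimum has C9-O7 measuring 1.46 Å at the reactant end of the path, and the saddle point shows C9-O7 measuring 2.19 Å at the transition state. The forecast of 2.05 Å for C9-O7 was 0.14 Å too short, which counts as a hit. Even so, the carbon-carbon bond lags further behind the carbon-oxygen bond than the forecaster expected.

How far have the bonds come by then? A word on the measure is needed: the bond orders are of Wiberg's kind, in the IAO basis and the charges are IAO charges, at B3LYP-D3(BJ)/def2-SVP. By that measure, C9-O7 has made 80% of its change in bond order at the transition state, and C2-C4 has made 39% of its change in bond order. The other two bonds of the ring are found with a C9-C2 bond order of 1.27 and a C4-O7 bond order of 1.44. On average the two breaking bonds stand at 59% of their change in bond order. Regarding the place of the saddle point on the path, the blind forecast that the transition state would be central holds: the transition state is central.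

What does the oxygen carry while it leaves C9? The charges are -0.38 e on O7 at the reactant end of the path and -0.54 e on O7 at the transition state.

How high is the climb, and what lies beyond it? For the energies, barriers are counted from the minimum at the reactant end of the path; unless something else is named they are given in electronic energy, in the gas phase, at ωB97M-V/def2-TZVP//B3LYP-D3(BJ)/def2-SVP. Across the whole step the calculation finds a -9.8 kcal/mol reaction energy in electronic energy between the minima at the two ends of the path at ωB97M-V/def2-TZVP//B3LYP-D3(BJ)/def2-SVP in the gas phase. The level that supplied the geometries gives a barrier of 38.0 kcal/mol in electronic energy above the minimum at the reactant end of the path at B3LYP-D3(BJ)/def2-SVP in the gas phase. A second functional on the same structures yields a barrier of 45.9 kcal/mol in electronic energy above the minimum at the reactant end of the path at M06-2X/def2-TZVP//B3LYP-D3(BJ)/def2-SVP in the gas phase. The reference level comes out with a barrier of 44.5 kcal/mol in electronic energy above the minimum at the reactant end of the path at ωB97M-V/def2-TZVP//B3LYP-D3(BJ)/def2-SVP in the gas phase. Against that figure, the blind forecast of 42.0 kcal/mol for the barrier in electronic energy above the minimum at the reactant end of the path at ωB97M-V/def2-TZVP//B3LYP-D3(BJ)/def2-SVP in the gas phase was 2.5 kcal/mol too low.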